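Which bonds change between the two molecules of this step, between which atoms, and what sits at those atoms? The reactant, `Clc1cccc([C@@H:5]([CH:2]=[CH2:7])[O:6][C:4](C(Cl)(Cl)Cl)=[NH:9])c1`, has a chlorophenyl ring, with its chlorine meta to the point of attachment, on C5. C5 also bears one hydrogen, the oxygen O6 and a vinyl group made of C2 and C7, with C7 as the terminal methylene carbon. O6 links C5 to C4, and C4 carries a trichloromethyl group and a double bond to N9, which bears one hydrogen. The product, `Clc1cccc(/[CH:5]=[CH:2]/[CH2:7][NH:9][C:4](C(Cl)(Cl)Cl)=[O:6])c1`, has the chlorophenyl ring on C5, one end of a double bond to C2, drawn trans. C7 is a methylene carbon between C2 and N9. N9 bears one hydrogen and is linked to C4, which carries the trichloromethyl group and a double bond to O6. As drawn, from left to right, this step is a [3,3]-sigmatropic rearrangement of an allylic imidate to an amide (the Overman type). The two molecules are isomers. The new bond is N9-C7, between the nitrogen and the terminal vinyl carbon. O6-C5 breaks, which parts the oxygen from the carbon bearing the ring. C5-C2 rises to a double bond, and C2-C7 drops to a single bond. C4-O6 rises to a double bond, and N9-C4 drops to a single bond. The reacting atoms C5, C2, C7, N9, C4 and O6 form a ring of six atoms, a chair at the transition state. C5 is a stereocentre in the reactant and an alkene carbon in the product. C4 is the imidate carbon on the left and the amide carbonyl carbon on the right. Each reaction energy is taken between the reactant and the product, each at its lowest located minimum; both levels are run on one set of geometries, from B3LYP-D3(BJ)/def2-SVP; the comparison is of electronic energies in the gas phase. The reaction energy of this step is -23.9 kcal/mol at B3LYP-D3(BJ)/def2-SVP, -18.9 kcal/mol at ωB97M-V/def2-TZVP; that is a shift of +5.0 kcal/mol. Among the 279 steps counted for this class, shifts run from +0.6 kcal/mol to +4.7 kcal/mol in eight cases of ten, with a median of +2.6 kcal/mol; this step, one of those counted, lies over that span. Given a further step of the class, the estimate of the reaction energy at ωB97M-V/def2-TZVP is the value at B3LYP-D3(BJ)/def2-SVP plus 2.6 kcal/mol, allowing 2.1 kcal/mol, that span's farthest reach from its median; the margin is on the shift between the two levels alone, not on how accurate either level is. This step by the rule: -23.9 kcal/mol plus 2.6 kcal/mol comes to -21.3 kcal/mol, against -18.9 kcal/mol at ωB97M-V/def2-TZVP; the difference, 2.4 kcal/mol, is outside the margin.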